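`CO[c:5]1o[cH:9][cH:3][cH:4]1.N#C[C:1](C#N)=[CH2:8]`

One position changes here, and I start there. It is the ring carbon C5, and it carries one of five groups: methoxy, methylthio, bromo, ethyl or chloro. I write the methoxy case out in full: `CO[c:5]1o[cH:9][cH:3][cH:4]1.N#C[C:1](C#N)=[CH2:8]>>CO[C@:5]12O[C@H:9]([CH:3]=[CH:4]1)[C:1](C#N)(C#N)[CH2:8]2`. The other four run the same way, with the same labels on the reacting atoms.

The partner stays the same every time, `[CH2:8]=[C:1](C#N)C#N`. Its C1 carries two cyano groups, and its C8 is the methylene end. The ring partners are `COc1ccco1` for methoxy, `CSc1ccco1` for methylthio, `Brc1ccco1` for bromo, `CCc1ccco1` for ethyl and `Clc1ccco1` for chloro.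

Now I read the bonds. Two bonds form: C5-C8 and C9-C1. C5 and C9 are the two ring carbons joined to the ring oxygen. C8-C1 drops to a single bond. C5-C4 drops to a single bond, and so does C3-C9. C4-C3 rises to a double bond. Nothing leaves. The reacting atoms form a ring of six atoms at the transition state in all five members: C5, C4, C3, C9, C1 and C8. In the methoxy product, `CO[C@@:5]12[CH:4]=[CH:3][C@@H:9](O1)[C:1](C#N)(C#N)[CH2:8]2`, the ring oxygen bridges C5 and C9. C5 ends up with four neighbours: the group, the oxygen, C4 and C8.

What differs between the members? Only the group. It sits directly on C5, a reacting atom, the one that takes the new bond to C8. It stands two bonds from C9, through the ring oxygen.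

I sort the members by the atom that binds to C5. Methoxy binds through oxygen and methylthio through sulfur, and each has a methyl beyond that atom. Bromo and chloro are single halogen atoms. Ethyl binds through carbon.

That gives me three questions, and I leave them open for now. How high is each barrier? Which of the two new bonds has come further at the transition state? Which other quantity goes along with the barrier?

I need energies now. Barriers are counted from the separated molecules; unless something else is named they are given in electronic energy, in the gas phase, at ωB97M-V/def2-TZVP//B3LYP-D3(BJ)/def2-SVP. Where does the lowest barrier lie? The lowest barrier in electronic energy above the separated molecules at ωB97M-V/def2-TZVP//B3LYP-D3(BJ)/def2-SVP in the gas phase in the series is 10.7 kcal/mol, for the ethyl member. I set two neighbours side by side: the barrier in electronic energy above the separated molecules at ωB97M-V/def2-TZVP//B3LYP-D3(BJ)/def2-SVP in the gas phase for the methoxy member, 11.8 kcal/mol, and that for the methylthio member, 12.7 kcal/mol, are about the same. The bromo case comes out with a 13.1 kcal/mol barrier in electronic energy above the separated molecules at ωB97M-V/def2-TZVP//B3LYP-D3(BJ)/def2-SVP in the gas phase for the bromo member. The chloro case has a 13.2 kcal/mol barrier in electronic energy above the separated molecules at ωB97M-V/def2-TZVP//B3LYP-D3(BJ)/def2-SVP in the gas phase for the chloro member. Across all five I note a range of 2.5 kcal/mol between the lowest and the highest value of the barrier in electronic energy above the separated molecules at ωB97M-V/def2-TZVP//B3LYP-D3(BJ)/def2-SVP in the gas phase in the series. I keep a second number beside it: a range of 2.2 kcal/mol between the lowest and the highest value of the barrier in electronic energy above the separated molecules at B3LYP-D3(BJ)/def2-SVP in the gas phase in the series.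

Now the saddle points. I fix my terms for progress and charge. The charges are IAO charges and the bond orders are of Wiberg's kind, in the IAO basis, at B3LYP-D3(BJ)/def2-SVP. Where on the path does each saddle point sit? The transition state is central in all five members.

Which of the two new bonds has come further? I start with methoxy, where the optimised structure has C5-C8 at 1.90 Å and C9-C1 at 2.46 Å at the transition state of the methoxy member. C5-C8 is further along than C9-C1 at the transition state of the methoxy member. I move to methylthio: C5-C8 at the transition state of the methylthio member, 1.86 Å, is shorter than C9-C1, 2.52 Å. Bromo comes next: C5-C8 at the transition state of the bromo member, 1.87 Å, is shorter than C9-C1, 2.57 Å. Then chloro: C5-C8 at the transition state of the chloro member, 1.88 Å, is shorter than C9-C1, 2.55 Å. I finish the lengths with ethyl: C9-C1 at the transition state of the ethyl member, 2.57 Å, is longer than C5-C8, 1.85 Å.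

Does the C9-C1 distance at the transition state go along with the barrier here?

Among the five members, in two of the four pairs that differ in both, the lower barrier in electronic energy above the separated molecules at ωB97M-V/def2-TZVP//B3LYP-D3(BJ)/def2-SVP in the gas phase goes with the shorter C9-C1 distance at the transition state, in the other two with the longer: the two do not go one way together; in two further pairs the barrier differs though that distance does not.

Next I turn to charge, on C5, the atom that bears the group. What does C5 carry at the saddle point in each member? In rising order of the charge on C5 at the transition state: the methylthio member, 0.08 e; the bromo member, 0.12 e; the chloro member, 0.17 e; the ethyl member, 0.21 e; the methoxy member, 0.38 e.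

Does the charge on C5 go along with the barrier here?

Among the five members, in five of the six pairs that differ in both, the lower barrier in electronic energy above the separated molecules at ωB97M-V/def2-TZVP//B3LYP-D3(BJ)/def2-SVP in the gas phase goes with the more positive charge on C5 at the transition state, in the other one with the less positive.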